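Which bonds have to be made and broken in `O=c1o[cH:3][c:6](-c2ccccc2)[cH:9][cH:4]1.OC[C:1]#[CH:7]>>O=C1O[C@@H:3]2[C:6](c3ccccc3)=[CH:9][C@H:4]1[C:1](CO)=[CH:7]2`?

As drawn, from left to right, this step is a Diels-Alder reaction of a 2-pyrone with an alkyne.

Two bonds form, C4-C1 and C3-C7, each joining a carbon of the pyrone to a carbon of the alkyne. No bond breaks outright; every other change on the list is a change of bond order.

What does each molecule bring? The pyrone is a six-membered ring of the ring oxygen, the carbonyl carbon and four further carbons, which run C3, C6, C9, C4. C3 carries a hydrogen and is bonded to the ring oxygen. C4 carries a hydrogen and is bonded to the carbonyl carbon. C6 bears the phenyl group and C9 a hydrogen. Drawn with localised bonds, the ring has its double bonds at C6-C3 and C4-C9, with the single bond C9-C6 between them. The alkyne is propargyl alcohol: C1 bears the hydroxymethyl group, and C7 is the terminal carbon with its hydrogen.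

Which ends meet? C4, beside the carbonyl carbon, joins C1, the carbon with the hydroxymethyl group. C3, beside the ring oxygen, joins the terminal carbon C7.

How do the orders change? C6-C3 and C4-C9 each drop to a single bond, C9-C6 rises to a double bond, and the triple bond C1-C7 drops to a double bond.

What is new in the product? A six-membered carbon ring has closed, and the lactone link of ring oxygen and carbonyl carbon now bridges its opposite atoms C3 and C4, each a saturated carbon with one hydrogen.

The geometries come from B3LYP-D3(BJ)/def2-SVP; the barriers, electronic energies in the gas phase, count from the separated molecules.

15.3 kcal/mol at B3LYP-D3(BJ)/def2-SVP, 19.4 kcal/mol at ωB97M-V/def2-TZVP: this step's barrier moves by +4.1 kcal/mol between the two.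

Of its class 163 steps are computed alike: for them that move has a median of +4.7 kcal/mol, and eight of ten lie between +4.0 kcal/mol and +7.1 kcal/mol: this step lies inside that span.

What to allow for on a next step of this class computed alike: 2.4 kcal/mol around the barrier at B3LYP-D3(BJ)/def2-SVP with the class's median added, as in eight of ten or more of these steps.

For this step too the sum came within the allowance: 20.0 kcal/mol, 0.6 kcal/mol from its barrier at ωB97M-V/def2-TZVP; taken as it is, the barrier at B3LYP-D3(BJ)/def2-SVP misses that at ωB97M-V/def2-TZVP by 4.1 kcal/mol; this step is one of the 163 steps counted.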